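Picture yourself in the forecaster's seat. What was there to see? The reactant `O=[CH:9][C@@H:6]1C[C@@H:2]1[CH3:1]`, the two products `O=[CH:9][CH3:1]` and `C1[CH:2]=[CH:6]1`, and the list of bonds that change. What was hidden? Every number of the calculation. Read the structures with me. The reactant is a three-membered ring that carries a methyl group, C1, on C2 and a formyl group, C9, on the neighbouring ring carbon C6. In the products C1 is bonded to C9, and the ring has a double bond between C2 and C6. So C1-C2 breaks, C6-C9 breaks, C1-C9 forms, and C2-C6 rises to a double bond. The four reacting atoms make a ring of four at the transition state.

How did the reasoning go from there? The forecaster reasoned that a four-membered arrangement of this kind would offer no favourable orbital overlap. It reasoned that two strong carbon-carbon bonds would have to be largely given up before the new bonds could pay anything back. The forecaster also expected the product side to lie well above the reactant, and it reasoned that the barrier should stand well above that again. The methyl carbon was thought to be a poor migrating group, which should make its transfer costly. The barrier was guessed from the range in which the forecaster expected transfers of two carbon groups to fall.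

And the geometry? The forecaster pictured the methyl carbon hanging between C2 and C9, a group in flight. It expected the old bond to C2 to be strongly stretched, and it expected the new bond to C9 to be still long. The same length was guessed for both. The forecaster reasoned that a strongly endothermic step with heavily extended breaking bonds should have a late transition state.

Bond orders (Wiberg, IAO basis) and IAO charges are ours, at B3LYP-D3(BJ)/def2-SVP on the geometries of the data set of Grambow, Pattanaik and Green, as is any energy named at that level. The saddle point and the energies at B97-D3/def2-mSVP are that set's own: electronic energies in the gas phase, each side as the set optimised it, the molecules of a side together as one complex. The set checked that the motion of the imaginary mode fits the bonds that change, and it reports no path followed down from the saddle point.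

Now to the saddle point itself, which has a single imaginary frequency of 724i cm-1. Take the forming bond. The optimised structure has C1-C9 at 1.83 Å at the transition state, against C1-C9 at 1.51 Å in the products' complex. On that distance, the blind forecast of 2.20 Å for C1-C9 at the transition state came out 0.37 Å too long. What about the bond that the methyl group gives up? In the calculation it is C1-C2 at 1.52 Å in the reactant and C1-C2 at 2.33 Å at the transition state. The forecast of 2.20 Å for C1-C2 came out 0.13 Å too short, which counts as a hit. The third bond is the one to the formyl carbon: you find C6-C9 at 1.48 Å in the reactant and C6-C9 at 1.62 Å at the transition state.

How high does all this stand? The computed climb is a barrier of 99.4 kcal/mol above the reactant. For this height, the blind forecast of 112.0 kcal/mol for the barrier came out 12.6 kcal/mol too high. The two sides differ by a 49.9 kcal/mol reaction energy. For the way back there is a reverse barrier of 49.6 kcal/mol above the products' complex.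

How far has each bond come at the saddle point? The bond orders speak to that: C1-C9 has made 62% of its change in bond order at the transition state, and C1-C2 has made 76% of its change in bond order. For the formyl side, C6-C9 has made 27% of its change in bond order. That bond lags behind the forming C1-C9, so the guess that both old bonds would be largely given up first does not hold. The ring bond appears as C2-C6 with a bond order of 1.14. On average the three forming and breaking bonds stand at 55% of their change in bond order. Where does that put the transition state between its two sides? Here the blind forecast that the transition state would be late does not hold: the saddle point is central.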